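`C/[C:1](=[CH:2]/[C:9](C(F)(F)F)=[O:4])[O:3][Si:6](C)(C)C`

The forecaster reasoned that the trimethylsilyl group would walk from O3 to O4 along the conjugated chain. I will follow that thought, but I check the drawing before anything else.

The reactant is `C/[C:1](=[CH:2]/[C:9](=[O:4])C(F)(F)F)[O:3][Si:6](C)(C)C`. I read it atom by atom. C1 carries a methyl group and O3. O3 carries Si6. C2 is the CH that links C1 to C9. C9 carries the trifluoromethyl group and O4, and O4 is a carbonyl oxygen. The product is `C[C:1](=[O:3])/[CH:2]=[C:9](\[O:4][Si:6](C)(C)C)C(F)(F)F`. Now Si6 sits on O4, and O3 is the carbonyl oxygen on C1. Si6 keeps its three methyl groups.

So I list the changes. O4-Si6 forms. O3-Si6 breaks. C9-C2 rises to a double bond, and C1-O3 rises to a double bond. O4-C9 drops to a single bond, and C2-C1 drops to a single bond. That is the whole step, and I commit to it.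

Next comes the reasoning from the structures alone. The forecaster expected silicon to pass through a five-coordinate state, bound to both oxygens at once. It reasoned that silicon would tolerate such a state well, and that this would keep the barrier down. It reasoned that the trifluoromethyl group would make O4 a weaker donor, and that this would push the barrier up somewhat. The forecaster expected the product to lie somewhat below the reactant. It judged that this would keep the transition state central. For the geometry, both partial bonds to silicon should be stretched beyond a normal single bond. The forecaster argued that O3-Si6 would be the stronger bond and would resist lengthening. It therefore expected O3-Si6 to be the shorter of the two at the saddle point.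

Now the calculation, and I take the energy before the geometry. For all that comes, barriers are counted from the minimum at the reactant end of the path; unless something else is named they are given in electronic energy, in the gas phase, at PBE0-D3(BJ)/def2-SVP//B3LYP-D3(BJ)/def2-SVP. I want to be sure I have a true saddle point, and the optimised structure has a single imaginary frequency of 117i cm-1. How high is the barrier? With the saddle point and the minima on both sides kept as optimised at B3LYP-D3(BJ)/def2-SVP, the barrier in electronic energy above the minimum at the reactant end of the path in the gas phase comes to 11.4 kcal/mol at B3LYP-D3(BJ)/def2-SVP, 11.2 kcal/mol at PBE0-D3(BJ)/def2-TZVP, 11.5 kcal/mol at ωB97M-V/def2-TZVP, 13.4 kcal/mol at ωB97X-D/6-311+G(d,p) and 9.8 kcal/mol at PBE0-D3(BJ)/def2-SVP. The blind forecast of 22.0 kcal/mol for the barrier in electronic energy above the minimum at the reactant end of the path at PBE0-D3(BJ)/def2-SVP//B3LYP-D3(BJ)/def2-SVP in the gas phase was 12.2 kcal/mol too high.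

I turn to silicon and its two oxygens. The ends of the path come first. Silicon starts with O3-Si6 measuring 1.73 Å at the reactant end of the path, and it finishes with O4-Si6 measuring 1.73 Å at the product end of the path.

I go to the saddle point and take the forming bond, where the optimised structure has O4-Si6 measuring 1.96 Å at the transition state. The forecast of 2.03 Å for O4-Si6 was 0.07 Å too long, which counts as a hit.

The breaking bond is next, and the same structure has O3-Si6 measuring 1.97 Å. The forecast of 1.93 Å for O3-Si6 was 0.04 Å too short, which counts as a hit. I set the two side by side. O4-Si6 at the transition state, 1.96 Å, and O3-Si6, 1.97 Å, are about the same.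

How far have the bonds come at the saddle point? For this I need a definition: the bond orders are of Wiberg's kind, in the IAO basis and the charges are IAO charges, at B3LYP-D3(BJ)/def2-SVP. Silicon's two contacts show O4-Si6 with a bond order of 0.42 at the transition state and O3-Si6 with a bond order of 0.42. The carbon-oxygen bonds of the frame show C1-O3 with a bond order of 1.45 and O4-C9 with a bond order of 1.41. The carbon-carbon bonds show C9-C2 with a bond order of 1.41 and C2-C1 with a bond order of 1.29. Now I put progress on the two bonds to silicon. O4-Si6 stands at 61% of its change in bond order, and O3-Si6 stands at 39% of its change in bond order. On average the two forming and breaking bonds stand at 50% of their change in bond order. The calculation adds a synchronicity of 0.77 at the transition state. The blind forecast that the transition state would be central holds: this is a central transition state.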